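`c1ccc([N+:7](=[CH2:2])[O-:1])cc1.OC[C:5]#[CH:8]>>OC[C:5]1=[CH:8][CH2:2][N:7](c2ccccc2)[O:1]1`

`c1ccc([N+:7](=[CH2:2])[O-:1])cc1.Cl[C:5]#[CH:8]>>Cl[C:5]1=[CH:8][CH2:2][N:7](c2ccccc2)[O:1]1`

Taken from left to right as drawn, each of the two reactions is a 1,3-dipolar cycloaddition of a nitrone to an alkyne.

Both the hydroxymethyl member and the chloro member have the same nitrone on the left-hand side: a methylene carbon, C2, is double-bonded to N7, which also bears a phenyl ring and O1, with a formal positive charge on N7 and a formal negative charge on O1. Beside it stands a terminal alkyne, with C5 triple-bonded to C8 and a hydrogen on C8. The right-hand side of each reaction holds one molecule, built on a five-membered ring of O1, C5, C8, C2 and N7. Two bonds are new there: C2-C8 forms and O1-C5 forms. C2-N7 drops to a single bond. The triple bond between C8 and C5 is gone, and a double bond joins these two atoms. The formal charges on N7 and O1 are gone as well. The one group that is changed stands on C5: a hydroxymethyl group in the hydroxymethyl member, a chlorine atom in the chloro member. On the left-hand side, C5 is an alkyne carbon; on the right-hand side, it is the ring carbon bonded to O1 and double-bonded to C8. On both sides, the group sits directly on an atom whose bonds change.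

Two reaction energies within 1.0 kcal/mol of each other are too close to call; otherwise the more negative one is named as the lower; at neither level is a structure relaxed again: reactants and products stand as optimised at B3LYP-D3(BJ)/def2-SVP; the four reaction energies are electronic energies, computed for the gas phase; for both members the reaction energy is taken between the separate, relaxed molecules of the two sides, right-hand side less left-hand side.

For the reaction energy at M06-2X/def2-TZVP the calculation returns -54.5 kcal/mol for the hydroxymethyl member and -56.3 kcal/mol for the chloro member, so that the chloro member lies 1.8 kcal/mol lower.

The hydroxymethyl member's reaction energy at ωB97M-V/def2-TZVP amounts to -56.6 kcal/mol, the chloro member's to -59.0 kcal/mol: the chloro member is lower in reaction energy by 2.4 kcal/mol.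

On paper, the chloro member's reaction forwards and the hydroxymethyl member's backwards add up to an exchange, whose energy is the chloro member's reaction energy less the hydroxymethyl member's.

The hydroxymethyl member's reaction energy shifts by -2.1 kcal/mol between M06-2X/def2-TZVP and ωB97M-V/def2-TZVP; the chloro member's shifts by -2.7 kcal/mol; the difference between the two changes by 0.6 kcal/mol, from -1.8 kcal/mol to -2.4 kcal/mol.

Within the class (474 counted pairs from 451 reactions), the median shift of a reaction energy is 2.8 kcal/mol in size, the median change of a difference 0.3 kcal/mol; eight in ten differences change by 0.6 kcal/mol or less; a lower member can be named at M06-2X/def2-TZVP in 319 pairs: at ωB97M-V/def2-TZVP the same member is lower in 298, the other in none, and the call is too close in 21; the pairs counted for the class include this pair.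

If a pair is a new one of this class, carry the difference at M06-2X/def2-TZVP over unchanged; eight times out of ten the difference at ωB97M-V/def2-TZVP lies within 0.6 kcal/mol of that; of the 319 ranked pairs the ranking survives in 298; one reaction energy alone shifts by 2.8 kcal/mol in the median, at least double the 0.3 kcal/mol of a difference; agreement between the two settings is counted; the accuracy of either level is a separate matter.

This pair's own difference changes by 0.6 kcal/mol between the two settings, within the rule's 0.6 kcal/mol; and the chloro member keeps the lower reaction energy from M06-2X/def2-TZVP to ωB97M-V/def2-TZVP.

How often such an estimate holds was counted on some computed cases of the class; for further cases it may hold less often.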